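Before any energy is asked for, the drawing has to be read. The diene `C/[CH:2]=[CH:5]/[CH:7]=[CH:9]/Cl` is a chain of four carbons, C2, C5, C7 and C9, with a methyl group on C2 and a chlorine on C9. The two substituents therefore stand on the two ends of the chain. The aldehyde `Clc1ccc(C[CH:6]=[O:4])cc1` has its carbonyl carbon C6 joined to a methylene group, and that methylene carries a para-chlorophenyl ring. O4 carries nothing further.

What has to change? Each end of the diene must take one end of the carbonyl group, and that can be done in two ways. Path 2 runs as `C/[CH:2]=[CH:5]/[CH:7]=[CH:9]/Cl.Clc1ccc(C[CH:6]=[O:4])cc1>>C[C@@H:2]1[CH:5]=[CH:7][C@H:9](Cl)[O:4][C@H:6]1Cc1ccc(Cl)cc1`: C2-C6 forms and C9-O4 forms, which places the chlorine-bearing carbon next to the ring oxygen. Path 1 makes the same two bonds, with path 1 endo and path 2 exo. The other connection is drawn as `C/[CH:2]=[CH:5]/[CH:7]=[CH:9]/Cl.Clc1ccc(C[CH:6]=[O:4])cc1>>C[C@H:2]1[CH:5]=[CH:7][C@@H:9](Cl)[C@@H:6](Cc2ccc(Cl)cc2)[O:4]1`: C9-C6 forms and C2-O4 forms, which places the chlorine-bearing carbon next to C6. Path 3 takes this connection as endo, and path 4 takes it as exo. On every path C5-C7 rises to a double bond, while C2-C5, C7-C9 and C6-O4 each drop to a single bond. At each transition state the reacting atoms form a ring of six atoms.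

What could be guessed from the drawing alone? The forecaster reasoned that the chlorine would decide which end takes which atom. It reasoned that the carbonyl carbon would be the electrophilic end and that the carbon-carbon bond would lead. It expected positive character to build at the diene end left behind, and that end should be C9 in paths 1 and 2, where the chlorine lone pair could stabilise it. The forecaster argued that paths 3 and 4 would place the charge on the methyl-bearing carbon and gain less from it. It expected that paths 1 and 2 would lie below paths 3 and 4. The forecaster judged that the benzyl group would cost more in repulsion on an endo path than contact with its aryl ring would return. It expected that the exo transition state would be the lower one within each pair.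

Unless something else is named, barriers are counted from the separated molecules and given in electronic energy, in the gas phase, at ωB97M-V/def2-TZVP//B3LYP-D3(BJ)/def2-SVP. The blind forecast that the barriers would rise in the order path 2, path 1, path 4 and path 3 does not hold: in rising order of the barrier in electronic energy above the separated molecules at ωB97M-V/def2-TZVP//B3LYP-D3(BJ)/def2-SVP in the gas phase: path 3, 19.2 kcal/mol, and path 4, 19.9 kcal/mol, about the same; path 1, 22.1 kcal/mol; path 2, 23.7 kcal/mol.

Barriers say nothing yet about the shape of each saddle point, so what do the new bonds look like there? For the measure of progress, bond orders are Wiberg bond orders in the IAO basis, at B3LYP-D3(BJ)/def2-SVP. Path 2 shows lengths of 2.04 Å for C2-C6 and 2.01 Å for C9-O4 at the transition state of path 2, and the two forming bonds have made 42% of their change in bond order on average. Path 1 shows lengths of 1.96 Å for C2-C6 and 2.08 Å for C9-O4 at the transition state of path 1, and the two forming bonds have made 42% of their change in bond order on average. Path 3 shows lengths of 2.03 Å for C9-C6 and 2.04 Å for C2-O4 at the transition state of path 3, and the two forming bonds have made 43% of their change in bond order on average. Path 4 shows lengths of 2.06 Å for C9-C6 and 2.02 Å for C2-O4 at the transition state of path 4, and the two forming bonds have made 42% of their change in bond order on average.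

How wide is the spread in energy? The calculation has a range of 4.5 kcal/mol between the lowest and the highest value of the barrier in electronic energy above the separated molecules at ωB97M-V/def2-TZVP//B3LYP-D3(BJ)/def2-SVP in the gas phase in the series. Taking path 3 as the reference, the barrier in electronic energy above the separated molecules at ωB97M-V/def2-TZVP//B3LYP-D3(BJ)/def2-SVP in the gas phase of path 3 lies 4.5 kcal/mol below that of path 2. Against path 1, the barrier in electronic energy above the separated molecules at ωB97M-V/def2-TZVP//B3LYP-D3(BJ)/def2-SVP in the gas phase of path 3 lies 2.9 kcal/mol below that of path 1. Can path 3 and path 4 be told apart? The barrier in electronic energy above the separated molecules at ωB97M-V/def2-TZVP//B3LYP-D3(BJ)/def2-SVP in the gas phase of path 3 and that of path 4 lie 0.7 kcal/mol apart, which counts as about the same. Path 3 and path 4 lie too close to name a winner.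

Where do the saddle points stand along their paths? The transition state is central in all four paths. And do the two new bonds keep pace with each other? In rising order of the synchronicity at the transition state: path 1, 0.73; path 2, 0.82, and path 3, 0.84, and path 4, 0.87, about the same. For the one path with a named order, at the transition state of path 1, C2-C6 is further along than C9-O4.

Now the products. In rising order of the reaction energy in electronic energy between the separate, relaxed molecules of the two sides at ωB97M-V/def2-TZVP//B3LYP-D3(BJ)/def2-SVP in the gas phase: path 2, -32.7 kcal/mol; path 3, -30.9 kcal/mol, and path 4, -30.8 kcal/mol, about the same; path 1, -27.6 kcal/mol.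

Does the reaction energy go along with the barrier here?

Among the four paths, in three of the five pairs that differ in both, the lower barrier in electronic energy above the separated molecules at ωB97M-V/def2-TZVP//B3LYP-D3(BJ)/def2-SVP in the gas phase goes with the higher reaction energy between the separate, relaxed molecules of the two sides, in the other two with the lower: the two do not go one way together.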